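Which groups sit at the reacting atoms? The step as drawn is `[CH2:2]=[O+:1][O-:6].C[C:4]1=[CH:5]CCC1=O>>C[C@:4]12C(=O)CC[C@H:5]1[O:6][O:1][CH2:2]2`. As drawn, from left to right, this step is a 1,3-dipolar cycloaddition of a carbonyl oxide to an alkene.

What are the two molecules on the left? One is the carbonyl oxide `[CH2:2]=[O+:1][O-:6]`, with a methylene end at C2, a formal positive charge on the middle atom O1 and a formal negative charge on the end atom O6. The other is the ring ketone `C[C:4]1=[CH:5]CCC1=O`, a ring of five atoms that holds the alkene C4-C5.

What does each alkene carbon carry? C4 bears a methyl group, and the ketone carbonyl stands directly next to it. C5 bears one hydrogen.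

Which bonds are new on the right? C2-C4 forms, joining the methylene end to the methyl-bearing carbon. O6-C5 forms, joining the end oxygen to the carbon with the hydrogen.

What becomes of the two double bonds? C2-O1 drops to a single bond, and C4-C5 drops to a single bond.

What stands on the product side? It is one molecule, `C[C@:4]12C(=O)CC[C@H:5]1[O:6][O:1][CH2:2]2`, drawn with no formal charges. A new five-membered ring of C2, O1, O6, C5 and C4 shares the C4-C5 bond with the ketone ring, and C4 and C5 are both drawn as stereocentres.

A reaction energy here is the product side's energy less the reactant side's, taken between the separate, relaxed molecules of the two sides; the class is one in which two molecules become one; everything here is at B3LYP-D3(BJ)/def2-SVP in the gas phase, the geometries and harmonic frequencies too; 298.15 K, every species an ideal gas at 1 atm. This step's reaction energy is -62.4 kcal/mol in electronic energy and -44.0 kcal/mol in free energy: a correction of +18.4 kcal/mol. The entropy term alone comes to +14.9 kcal/mol: the product is one molecule where two moved and turned freely, and that motion is now vibration; beside the entropy term stands +3.5 kcal/mol of zero-point energy and thermal enthalpy. Leaving the class aside and counting all 22,021 computed steps in which two molecules become one, none larger than 28 non-hydrogen atoms, the middle one of the corrections is +18.1 kcal/mol; four in five stay between +16.1 kcal/mol and +19.7 kcal/mol; so a step of no known class is estimated by its electronic reaction energy plus 18.1 kcal/mol, with 2.0 kcal/mol as the margin. That count is mostly of cycloadditions, though, and a whole class of any kind can lie outside its margin, often at about 15 kcal/mol. +17.9 kcal/mol is the median correction of 241 counted steps of this one class; four in five of them lie from +17.2 kcal/mol to +18.6 kcal/mol; this step lies inside that range. The class's rule gives a further step's reaction energy in free energy as its electronic reaction energy plus 17.9 kcal/mol, give or take 0.7 kcal/mol, that range's farthest reach from its median; such a margin covers the correction alone and says nothing of how accurate either reaction energy is. On this step, by the count of molecules alone, -62.4 kcal/mol plus 18.1 kcal/mol gives -44.3 kcal/mol, 0.3 kcal/mol from the computed -44.0 kcal/mol: inside the count's margin of 2.0 kcal/mol. Worked with the class's median, -62.4 kcal/mol plus 17.9 kcal/mol comes to -44.5 kcal/mol, 0.5 kcal/mol from the computed -44.0 kcal/mol, inside the class's margin of 0.7 kcal/mol; of the two the rule by the count of molecules lands nearer.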